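I start with the drawing: `c1ccccc1CCC(=O)N/N=C/c1[c:8]([O-:2])cccc1.C[CH2:9][Br:5]>>c1cccc(/C=N/NC(CCc2ccccc2)=O)[c:8]1[O:2][CH2:9]C.[Br-:5]`. O2 carries the negative charge and sits on C8, a carbon of a benzene ring. The ring carbon next to C8 bears the chain with the carbon-nitrogen double bond, and that chain carries an amide group. C9 is a methylene carbon, and it carries a methyl group and Br5. Reading both sides, I take O2-C9 as the new bond, and C9-Br5 is lost. In the products the negative charge sits on Br5.

The change drawn is an SN2 attack on an alkyl halide by an aryloxide.

One saddle point can carry several numbers, all correct. Three things are open for me. How high is the barrier? What happens to that number when the kind of energy changes? What happens when the zero of the count moves?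

I fix my terms now: energies are gas-phase electronic energy, measured from the separated molecules, except where stated. The source of energies and geometries is OrbMol v2, a neural network potential. I begin with the bare number. This step has a barrier that comes to 4.6 kcal/mol in electronic energy above the isolated molecules. The path was followed from one initial conformer.

Next I change the kind of energy, and I go to free energy. Low modes after Grimme means this: each vibration's entropy lies between that of a harmonic oscillator and that of a free rotor, the softer the vibration the closer to the rotor, and zero-point energy and enthalpy stay harmonic. With that treatment this step has a barrier that comes to 17.3 kcal/mol in free energy (low modes after Grimme, 298 K, 1 atm) above the isolated molecules. Free energy instead of electronic energy lifts the barrier measured from the separated molecules by 12.7 kcal/mol.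

Now the last question: where does the count begin? I leave the separate molecules and return to electronic energy. The same saddle point carries a barrier that comes to 17.4 kcal/mol in electronic energy above the complex of the two partners. From the complex of the two partners the electronic barrier is 12.8 kcal/mol higher than from the isolated molecules. I repeat the move in free energy. There the saddle point carries a barrier that comes to 17.1 kcal/mol in free energy above the complex of the two partners. The potential approximates ωB97M-V with def2-TZVPD.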